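Look at the drawing with me: `COc1cc[n:3]cc1.C1CC1[C:7](=[O:6])[O:8][OH:5]>>COc1cc[n+:3]([O-:5])cc1.C1CC1[C:7]([OH:6])=[O:8]`. The step drawn here, read from left to right, is an oxidation of a pyridine at nitrogen to its N-oxide by a peracid.

Which bonds have to be made and which have to be broken? Two form, N3-O5 and H5-O6, and two break, O5-H5 and O5-O8. Two more change in the drawing: O8-C7 rises to a double bond, and C7-O6 drops to a single bond.

Now, what are you looking at on the left? One molecule is a pyridine, a six-membered ring of five carbons and one nitrogen, with a methoxy group on the ring carbon opposite that nitrogen. The nitrogen is N3. What sits on it? Two ring carbons are its neighbours, it bears no hydrogen, and it is drawn without a charge.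

The other molecule is the peracid, and you can read it outward from a three-membered carbon ring. That ring bears C7, which has a double bond to O6 and a single bond to O8. O8 is joined to O5, and O5 bears H5, the acidic hydrogen at the end of the chain.

And on the right? The first product is the N-oxide of that pyridine. N3 now has three neighbours and a formal positive charge, while O5 has N3 as its one neighbour and a formal negative charge. The second product is cyclopropanecarboxylic acid: O8 is its carbonyl oxygen, and O6, bearing H5, is its hydroxyl oxygen. H5 passes from O5 to O6, and O5 passes from O8 to N3.

Electronic energies in the gas phase are used throughout; a reaction energy is the difference between the separate, relaxed molecules of the two sides; the two levels differ in how the energy is computed, not in the structures: the geometries are those of B3LYP-D3(BJ)/def2-SVP. For this step the calculation gives a reaction energy of -22.9 kcal/mol at B3LYP-D3(BJ)/def2-SVP and of -22.1 kcal/mol at B3LYP-D3(BJ)/def2-TZVP; that is a shift of +0.8 kcal/mol. Over 58 counted steps of this class, shifts run from +0.8 kcal/mol to +1.5 kcal/mol in eight cases of ten, with a median of +1.0 kcal/mol; this step, not one of those counted, lies at the lower end of that span. For a further step of this class, the reaction energy at B3LYP-D3(BJ)/def2-TZVP is estimated as the one at B3LYP-D3(BJ)/def2-SVP plus 1.0 kcal/mol; 0.5 kcal/mol is the margin, that span's farthest reach from its median; the margin is on the shift between the two levels alone, not on how accurate either level is. This step by the rule: -22.9 kcal/mol plus 1.0 kcal/mol comes to -21.9 kcal/mol; the value computed at B3LYP-D3(BJ)/def2-TZVP is -22.1 kcal/mol; the two values lie 0.2 kcal/mol apart, inside the margin; without the median shift the two values lie 0.8 kcal/mol apart.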